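`Cc1ccc(C(C)(C)[S@H+:5][SiH2-:1])cc1`

A: Start with the groups. S5 carries H5 and Si1, and its third bond goes to a tertiary carbon with two methyl groups and a benzene ring; that ring has a methyl group of its own, para to this carbon. Si1 carries two hydrogens besides its bond to S5. Formal charges stand on both atoms: plus on S5, minus on Si1. The reaction as drawn is `Cc1ccc(C(C)(C)[S@H+:5][SiH2-:1])cc1>>Cc1ccc(C(C)(C)[S:5][SiH3:1])cc1`.

B: What must change between the two ends?

A: Si1-H5 forms and S5-H5 breaks. The product carries no formal charge on either atom.

A: As drawn, from left to right, this step is a shift of a hydrogen from sulfur to silicon in the Lewis adduct of a silylene with a single thiol molecule, the second half of the insertion into the S-H bond, computed in the gas phase.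

B: So one hydrogen passes between two neighbouring atoms. How high is the saddle point on that path? Is the answer a single number, or does it depend on the kind of energy and on where the count starts?

A: Fix the terms before any figure: what follows is electronic energy at ωB97M-V/def2-TZVP on geometries from B3LYP-D3(BJ)/def2-SVP in the gas phase, with each barrier counted from the reactant at its lowest located minimum, wherever nothing else is named. For the shift of H5, the calculation finds a 21.0 kcal/mol barrier above the reactant at its lowest located minimum, in electronic energy at ωB97M-V/def2-TZVP//B3LYP-D3(BJ)/def2-SVP in the gas phase.

B: That is the bare electronic energy. What comes out with zero-point energy?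

A: The same saddle point then shows an 18.8 kcal/mol barrier above the reactant at its lowest located minimum, in electronic energy with zero-point energy at ωB97M-V/def2-TZVP//B3LYP-D3(BJ)/def2-SVP in the gas phase.

B: And enthalpy?

A: The enthalpy count comes to an 18.7 kcal/mol barrier above the reactant at its lowest located minimum, in enthalpy at ωB97M-V/def2-TZVP//B3LYP-D3(BJ)/def2-SVP in the gas phase.

B: Next is free energy. What exactly is that quantity?

A: The free energy of activation is the gap in Gibbs free energy between the transition state and the reactant, the quantity that transition-state theory ties to a rate constant. For this step, the computed value is a 19.1 kcal/mol barrier above the reactant at its lowest located minimum, in free energy (harmonic, 1 atm) at ωB97M-V/def2-TZVP//B3LYP-D3(BJ)/def2-SVP in the gas phase.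

B: What is the shift at the level of the geometries?

A: At B3LYP-D3(BJ)/def2-SVP in the gas phase, free energy (harmonic, 1 atm) in place of electronic energy lowers the barrier, counted from the reactant at its lowest located minimum, by 1.9 kcal/mol.

B: What happens with the low modes treated after Grimme?

A: That treatment gives a 19.0 kcal/mol barrier above the reactant at its lowest located minimum, in free energy (low modes after Grimme, 1 atm) at ωB97M-V/def2-TZVP//B3LYP-D3(BJ)/def2-SVP in the gas phase.

B: And with a change of standard state?

A: The harmonic treatment then gives a 19.1 kcal/mol barrier above the reactant at its lowest located minimum, in free energy (harmonic, 1 M) at ωB97M-V/def2-TZVP//B3LYP-D3(BJ)/def2-SVP in the gas phase. The Grimme treatment gives a 19.0 kcal/mol barrier above the reactant at its lowest located minimum, in free energy (low modes after Grimme, 1 M) at ωB97M-V/def2-TZVP//B3LYP-D3(BJ)/def2-SVP in the gas phase.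

B: All of these count from the reactant at its lowest located minimum. Is there a second starting point for this single molecule?

A: The minimum at the reactant end of the path is one. Counted from there, the saddle point has a 20.0 kcal/mol barrier above the minimum at the reactant end of the path, in electronic energy at ωB97M-V/def2-TZVP//B3LYP-D3(BJ)/def2-SVP in the gas phase.

B: Where does the step lead?

A: The step has a reaction energy that comes to -45.6 kcal/mol between the minima at the two ends of the path, in electronic energy at ωB97M-V/def2-TZVP//B3LYP-D3(BJ)/def2-SVP in the gas phase. The same step has a reaction energy that comes to -43.7 kcal/mol between the minima at the two ends of the path, in electronic energy at B3LYP-D3(BJ)/def2-SVP in the gas phase.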